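`C/[N+:5]([CH2-:4])=[CH:8]/C#N.C[C:7]#[C:2]C=O`

I start with the bonds. C8-C7 forms and C4-C2 forms. The two molecules are `C/[N+:5]([CH2-:4])=[CH:8]/C#N` and `C[C:7]#[C:2]C=O`. C4 is the methylene end that carries the formal negative charge, and N5 beside it carries the formal positive charge. C8 bears the cyano group. In the alkyne, C2 bears the aldehyde group and C7 bears a methyl group. The triple bond C7-C2 drops to a double bond, and the double bond N5-C8 drops to a single bond. The product `CC1=C(C=O)CN(C)[C@@H]1C#N` is a five-membered ring.

What do I want to know? How high is the barrier? And what do I mean by that word, given one saddle point and several ways to count?

I fix a convention now: energies are given in electronic energy at ωB97M-V/def2-TZVP//B3LYP-D3(BJ)/def2-SVP in the gas phase, unless something else is named, and a barrier is counted from the separated molecules. With that settled, the calculation finds a -1.0 kcal/mol barrier in electronic energy above the separated molecules at ωB97M-V/def2-TZVP//B3LYP-D3(BJ)/def2-SVP in the gas phase.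

Next I change the kind of energy, one move at a time. With vibrations in their ground state I get a 0.8 kcal/mol barrier in electronic energy with zero-point energy above the separated molecules at ωB97M-V/def2-TZVP//B3LYP-D3(BJ)/def2-SVP in the gas phase. The enthalpy of activation is the difference in heat content between the saddle point and the starting point, thermal terms included. Here it comes out as a -0.1 kcal/mol barrier in enthalpy above the separated molecules at ωB97M-V/def2-TZVP//B3LYP-D3(BJ)/def2-SVP in the gas phase. Then free energy, and the computed value is a 14.6 kcal/mol barrier in free energy (harmonic, 1 atm) above the separated molecules at ωB97M-V/def2-TZVP//B3LYP-D3(BJ)/def2-SVP in the gas phase. On the geometry level alone, going from electronic energy to free energy (harmonic, 1 atm) at B3LYP-D3(BJ)/def2-SVP in the gas phase raises the barrier, counted from the separated molecules, by 15.6 kcal/mol.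

How do the low modes matter? Treated the other way, they leave a 14.3 kcal/mol barrier in free energy (low modes after Grimme, 1 atm) above the separated molecules at ωB97M-V/def2-TZVP//B3LYP-D3(BJ)/def2-SVP in the gas phase. What does the standard state do? I switch it and obtain a 12.4 kcal/mol barrier in free energy (low modes after Grimme, 1 M) above the separated molecules at ωB97M-V/def2-TZVP//B3LYP-D3(BJ)/def2-SVP in the gas phase.

Now the other question. From where do I count? I move the starting point, and the same saddle point shows a 7.9 kcal/mol barrier in electronic energy above the complex of the two partners at ωB97M-V/def2-TZVP//B3LYP-D3(BJ)/def2-SVP in the gas phase. In free energy I read a 10.9 kcal/mol barrier in free energy (harmonic, 1 atm) above the complex of the two partners at ωB97M-V/def2-TZVP//B3LYP-D3(BJ)/def2-SVP in the gas phase. How far apart do the two zeros lie on the geometry level? There, counted from the complex of the two partners the barrier in electronic energy at B3LYP-D3(BJ)/def2-SVP in the gas phase is 12.2 kcal/mol higher than counted from the separated molecules. One caution: in a basis of this size each partner borrows the other's basis functions once the two are close, which lowers the complex and the transition state by a few kcal/mol against the separated molecules (basis-set superposition).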